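The lactone `O=[C:5]1[CH2:1][C:9](C2CCC2)=[CH:7][CH2:4][O:3]1` carries its only substituent, a cyclobutyl group, on C9. C9 is also bonded to the methylene carbon C1 and joined by a double bond to C7. C5 bears the carbonyl oxygen and stands between C1 and the ring oxygen O3. The other methylene carbon, C4, links C7 to O3, so the six ring atoms are C5, C1, C9, C7, C4 and O3. The step gives carbon dioxide and the diene `[CH2:4]=[CH:7][C:9](=[CH2:1])C1CCC1`. C5 and O3 leave together with the carbonyl oxygen, while C1, C9, C7 and C4 stay in the diene and the cyclobutyl group remains on C9. Two bonds break, C1-C5 and C4-O3. C1-C9 and C7-C4 each rise to a double bond, O3-C5 rises to a double bond, and C9-C7 drops to a single bond.

From these structures, the forecaster reasoned that electrons would move around the ring in one pass. It concluded that the path would hold a single transition state and no intermediate. The forecaster judged C4-O3 to be the weaker of the two breaking bonds. It reasoned that the ring oxygen would share charge with the carbonyl group and that C4 would become allylic, so C4-O3 should lengthen first and C1-C5 should follow. The forecaster pictured the carbonyl carbon sliding toward linearity as both bonds loosened. The transition state was expected near the middle of the path in terms of bond order, with the carbon-oxygen cleavage already advanced and the carbon-carbon cleavage partly done. The forecaster guessed the height of the barrier from the type of reaction, a lactone losing carbon dioxide.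

Two conventions apply to the path. What follows is electronic energy at B3LYP-D3(BJ)/def2-SVP in the gas phase wherever nothing else is named, with each barrier counted from the minimum at the reactant end of the path. Further, the charges are IAO charges and the bond orders are of Wiberg's kind, in the IAO basis.

A point near the crest of the path shows the two ring bonds that break, and at 50% of the stretch of the path in which the bonds change the electronic energy at B3LYP-D3(BJ)/def2-SVP in the gas phase is 37.1 kcal/mol above the minimum at the reactant end of the path, with C1-C5 at 1.72 Å (bond order 0.67), C4-O3 at 2.22 Å (0.28). Where does the transition state lie? The transition state comes at 52% of the stretch of the path in which the bonds change. On its place along the path, the blind forecast that the transition state would be central holds: judged by how far the bond changes have come, the transition state is central. How high is the crest? The calculation gives a barrier in electronic energy above the minimum at the reactant end of the path at B3LYP-D3(BJ)/def2-SVP in the gas phase that comes to 37.1 kcal/mol. Beside it stands a barrier in electronic energy above the minimum at the reactant end of the path at ωB97M-V/def2-TZVP//B3LYP-D3(BJ)/def2-SVP in the gas phase that comes to 42.6 kcal/mol. The blind forecast of 38.0 kcal/mol for the barrier in electronic energy above the minimum at the reactant end of the path at B3LYP-D3(BJ)/def2-SVP in the gas phase was 0.9 kcal/mol too high, which counts as a hit.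

Do the two breaking bonds change together or one after the other? C4-O3 reaches half of its change at 38% of the stretch of the path in which the bonds change, and C1-C5 reaches half of its change at 63% of that stretch. As to the sequence, the blind forecast that C4-O3 would change before C1-C5 along the path holds: along the path C1-C5 lags behind C4-O3. The next point to inspect lies near the product end of the stretch, and at 96% of the stretch of the path in which the bonds change the electronic energy at B3LYP-D3(BJ)/def2-SVP in the gas phase is 18.6 kcal/mol above the minimum at the reactant end of the path, with C1-C5 at 2.31 Å (bond order 0.11), C4-O3 at 2.55 Å (0.02). The blind forecast that the path would run in one stage holds: along the path the bonds change in one stage.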